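`CC(=O)N1[CH2:9][CH:4]=[C:5](c2ccccc2)[CH2:1]1`

The reactant is a five-membered ring of four carbons and one nitrogen. The nitrogen carries an acetyl group, and a phenyl group sits on C5. C5 is joined by a double bond to C4. C1 stands between C5 and the nitrogen and carries H1, while C9 stands between C4 and the nitrogen and carries H9. Each of these two ring carbons also carries a second hydrogen that stays in place. The reaction as drawn is `CC(=O)N1[CH2:9][CH:4]=[C:5](c2ccccc2)[CH2:1]1>>CC(=O)n1[cH:9][cH:4][c:5](-c2ccccc2)[cH:1]1.[H][H]`. Two bonds break, H9-C9 and C1-H1, and one forms, H9-H1. C9-C4 and C5-C1 gain double-bond character in the new ring, while C4-C5 drops from a double bond to a formally single one.

As drawn, from left to right, this step is a loss of dihydrogen from a five-membered ring (a 1,4-elimination across the ring).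

From the structures one would expect H1 and H9 to leave in one event, with no intermediate and no second stage. The forecaster reasoned that C1 and C9 were alike in standing next to the same nitrogen. Their two bonds to hydrogen should therefore lengthen in step, and H9-H1 should form along with them. The forecaster expected a transition state near the middle of the path. It reasoned that stretching both bonds to hydrogen would be the cost that sets the barrier.

The path can now be followed from the reactant end. What follows is electronic energy at B3LYP-D3(BJ)/def2-SVP in the gas phase wherever nothing else is named, with each barrier counted from the minimum at the reactant end of the path. The bond orders are of Wiberg's kind, in the IAO basis and the charges are IAO charges. Looking at H9 and H1 on their two carbons, at 27% of the stretch of the path in which the bonds change the electronic energy at B3LYP-D3(BJ)/def2-SVP in the gas phase is 54.8 kcal/mol above the minimum at the reactant end of the path, with H9-H1 at 1.25 Å (bond order 0.24), H9-C9 at 1.43 Å (0.62), C1-H1 at 1.40 Å (0.64).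

Where does the transition state lie? The transition state lies at 37% of the stretch of the path in which the bonds change. The blind forecast that the transition state would be central holds: judged by how far the bond changes have come at the transition state, 46% on average (under 40% early, over 60% late), the transition state is central; the per cent of the stretch says where it lies on the way, which is another measure.

How do the two carbon ends compare there? H9-C9 and C1-H1 are about equally far along at the transition state.

Do the bonds change together or one after the other? The blind forecast that the two bonds would change together along the path holds: along the path H9-C9 and H9-H1 change together. Along the path H9-C9 and C1-H1 change together. As to the shape of the path, the blind forecast that the path would run in one stage holds: along the path the bonds change in one stage.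

How high does the path reach? The calculation gives a barrier in electronic energy above the minimum at the reactant end of the path at ωB97M-V/def2-TZVP//B3LYP-D3(BJ)/def2-SVP in the gas phase that comes to 60.8 kcal/mol. Beside it stands a barrier in electronic energy above the minimum at the reactant end of the path at B3LYP-D3(BJ)/def2-SVP in the gas phase that comes to 58.1 kcal/mol. The blind forecast of 44.0 kcal/mol for the barrier in electronic energy above the minimum at the reactant end of the path at B3LYP-D3(BJ)/def2-SVP in the gas phase lies 14.1 kcal/mol under the calculated value.

Next in view are H9-H1, H9-C9 and C1-H1: at 99% of the stretch of the path in which the bonds change the electronic energy at B3LYP-D3(BJ)/def2-SVP in the gas phase is 28.3 kcal/mol above the minimum at the reactant end of the path, with H9-H1 at 0.77 Å (bond order 0.93), H9-C9 at 2.15 Å (0.04), C1-H1 at 2.11 Å (0.05). The point at 99% of that stretch is not the path's end: its energy stands 13.2 kcal/mol above the minimum at the product end of the path. Overall the step has a reaction energy in electronic energy between the minima at the two ends of the path at B3LYP-D3(BJ)/def2-SVP in the gas phase that comes to 15.1 kcal/mol.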